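Seeing `C[C:8]1=[CH:1]C[CH:9]=[CH:3]1.c1coc([CH:2]=[O:7])n1>>C[C:8]1=[CH:3][C@H:9]2C[C@@H:1]1[O:7][C@H:2]2c1ncco1`, the forecaster thought of the carbonyl group as the two-atom partner of the ring diene.

As drawn, from left to right, this step is a hetero-Diels-Alder reaction of a diene with a heterodienophile.

Partner A is `C[C:8]1=[CH:1]C[CH:9]=[CH:3]1`, which bears C1, C3, C8 and C9, and partner B is `[O:7]=[CH:2]c1ncco1`, which bears C2 and O7. In partner A, C1 and C9 are the ends of the diene, a ring methylene joins them, and C8 carries the methyl group. In partner B, C2 carries the oxazole ring. Two bonds form, C9-C2 and C1-O7, and a bridged ring closes. C2-O7, C8-C1 and C9-C3 drop to single bonds, while C3-C8 rises to a double bond.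

How high should the barrier be? The forecaster reasoned that the strong carbon-oxygen double bond should make the carbonyl group a reluctant partner. It reasoned too, mistakenly, that the new carbon-oxygen single bond would be weaker than a carbon-carbon one, though the two are typically about equally strong. On the forecaster's reasoning, the barrier should therefore exceed that of the parent all-carbon case. The oxazole ring should lower the empty orbital of the aldehyde, and the methyl group should raise the filled orbital of the diene. The forecaster argued that the methyl group should concentrate nucleophilicity at C1, so the bonding of C2 to C9 should limit this help.

What should the new bonds look like at the transition state? The forecaster expected C9-C2 to be short, since it should join the most electrophilic carbon to a nucleophilic one. C1-O7 was expected to stay long, since the oxygen lone pair should engage only as charge builds up. The forecaster judged that the transition state should be central, with a geometry like neither the reactants nor the product.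

Now the energies. Here the level is B3LYP-D3(BJ)/def2-TZVP//B3LYP-D3(BJ)/def2-SVP in the gas phase, energies are told in electronic energy and a barrier is measured from the separated molecules, save where something else is named. The overall step comes out with a -4.0 kcal/mol reaction energy at B3LYP-D3(BJ)/def2-TZVP//B3LYP-D3(BJ)/def2-SVP in the gas phase, in electronic energy, between the separate, relaxed molecules of the two sides. To reach the product, the two partners cross a 17.6 kcal/mol barrier at B3LYP-D3(BJ)/def2-TZVP//B3LYP-D3(BJ)/def2-SVP in the gas phase, in electronic energy, above the separated molecules. The blind forecast of 24.0 kcal/mol for the barrier in electronic energy above the separated molecules at B3LYP-D3(BJ)/def2-TZVP//B3LYP-D3(BJ)/def2-SVP in the gas phase came out 6.4 kcal/mol too high.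

Next come the distances. The transition state is endo, and its reacting atoms form a ring of six atoms. The carbon-carbon contact in the optimised structure is C9-C2 at 2.02 Å at the transition state. The forecast of 2.05 Å for C9-C2 came out 0.03 Å too long, which counts as a hit.

The carbon-oxygen contact is C1-O7 at 1.98 Å. The forecast of 2.40 Å for C1-O7 came out 0.42 Å too long. The finished bonds appear as C9-C2 at 1.58 Å at the product end of the path and C1-O7 at 1.46 Å.

How far has the bonding moved at the transition state? The charges are IAO charges and the bond orders are of Wiberg's kind, in the IAO basis, at B3LYP-D3(BJ)/def2-SVP. The two new bonds show a bond order of 0.48 for C9-C2 at the transition state and a bond order of 0.40 for C1-O7. The carbonyl group has a bond order of 1.36 for C2-O7. Around the diene, the calculation has a bond order of 1.46 for C3-C8, a bond order of 1.32 for C9-C3 and a bond order of 1.33 for C8-C1.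

C9-C2 has made 51% of its change in bond order, and C1-O7 has made 43% of its change in bond order. On average the two forming bonds stand at 47% of their change in bond order, and the structure has a synchronicity of 0.92 at the transition state. Along the path the bonds change in one stage.

The blind forecast that the transition state would be central holds: the transition state is central. B3LYP-D3(BJ)/def2-TZVP puts this step's reaction energy too high: on the same geometries ωB97M-V/def2-TZVP gives -13.9 kcal/mol.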